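`C[C:7]#[N+:2][O-:4].C[C:6](C)=[CH:1]C=O>>C[C:7]1=[N:2][O:4][C@@H:1](C=O)[C:6]1(C)C`

`C[C:7]#[N+:2][O-:4].C[C:6](C)=[CH:1]Cl>>C[C:7]1=[N:2][O:4][C@@H:1](Cl)[C:6]1(C)C`

As drawn, from left to right, either reaction is a 1,3-dipolar cycloaddition of a nitrile oxide to an alkene.

The formyl member and the chloro member share one partner, the nitrile oxide: a methyl group on C7, C7 triple-bonded to N2, and N2 carrying a formal plus charge and bonded to O4, which carries the formal minus charge. The other partner in each is an alkene with the double bond C6-C1, and C6 carries two methyl groups. Two new bonds form in both reactions: C7-C6 and O4-C1. C6-C1 drops to a single bond, and C7-N2, drawn triple in the nitrile oxide, is drawn double in the product. The one change between the two reactions is the group on C1. In the formyl member that group is an aldehyde unit, its carbonyl carbon bonded straight to C1; in the chloro member it is a chlorine atom bonded to C1. Either way the group sits directly on a reacting atom, the one that takes up the new bond to O4, and the group itself stays intact. Each product is a five-membered ring running C7, N2, O4, C1, C6. C1 keeps its hydrogen, with the formyl group beside it in one product and the chlorine atom in the other.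

The two barriers have one kind of zero: the separated molecules; the numbers compared are electronic energies at B3LYP-D3(BJ)/def2-SVP; a gap is called only where it is larger than 1.0 kcal/mol; the geometries come from the gas phase for both media.

In the gas phase the calculation gives 11.1 kcal/mol for the formyl member and 14.5 kcal/mol for the chloro member, a gap of 3.4 kcal/mol with the formyl member as the lower.

For the formyl member the barrier in a conductor-like polarizable continuum model of toluene is 12.1 kcal/mol, for the chloro member it is 15.3 kcal/mol; between the two lies a gap of 3.2 kcal/mol, the formyl member being the lower.

Set against the gas phase, the conductor-like model of toluene moves the formyl member's barrier by +1.0 kcal/mol and the chloro member's by +0.8 kcal/mol; with its sign, as the chloro member's barrier less the formyl member's, the gap reads +3.4 kcal/mol and then +3.2 kcal/mol: a move of 0.2 kcal/mol.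

Among 781 counted pairs that 884 reactions of the class form, a gap moves by 0.2 kcal/mol in the median where a barrier moves by 0.9 kcal/mol (sizes alone), and by 0.4 kcal/mol or less in eight pairs of ten; of the 445 pairs whose gap is called in the gas phase, the order is kept in the conductor-like model of toluene by 420, turned round by none and too close to call for 25; the count holds this pair too.

If a further pair of this class is in question, the estimate of the gap in the conductor-like model of toluene is the gap in the gas phase, to within 0.4 kcal/mol in eight cases of ten; the barriers themselves move at least twice as far: 0.9 kcal/mol in the median against 0.2 kcal/mol; these numbers are on the change of medium alone, not on how true the continuum model is.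

This pair's gap moves by 0.2 kcal/mol, within the 0.4 kcal/mol that eight of ten keep; and the order stands: the lower barrier is the formyl member's in the gas phase and in the conductor-like model of toluene.

How often such an estimate holds was counted on some computed cases of the class; for further cases it may hold less often.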